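`C[C:4](C)=[N:5]/[CH:3]=[C:7](\C)N`

Look at the ring of atoms in which the bonds change: C4, N5, C3 and C7, the four reacting atoms that form a ring at the saddle point. You start from the open chain `C[C:4](C)=[N:5]/[CH:3]=[C:7](\C)N`. Read along it. C4 carries two methyl groups and is drawn with a double bond to N5. N5 is joined to C3, and C3 is drawn with a double bond to C7, which carries a methyl group and an amino group. What has to happen to reach `C[C:4]1(C)[N:5]=[CH:3][C:7]1(C)N`? The two ends of the chain must meet: C7-C4 forms. The other bonds shift along with it. C4-N5 drops to a single bond, C3-N5 rises to a double bond, and C7-C3 drops to a single bond. The product as drawn is a four-membered heterocycle, with both ends of the former chain now bearing four substituents each.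

Now you need an energy, and an energy always comes with a convention. In what follows, barriers are counted from the minimum at the reactant end of the path; unless something else is named they are given in electronic energy, in the gas phase, at B3LYP-D3(BJ)/def2-SVP. The saddle point and the minima on both sides were optimised at that level; each of the other two levels is a single point on those structures.

Here is what stays open. How high is the barrier to closing this ring? And how far does the number differ when you keep the structures and change the level?

Take the differences before the barriers themselves. Start with the first of the other levels: set against B3LYP-D3(BJ)/def2-SVP, M06-2X/def2-TZVP//B3LYP-D3(BJ)/def2-SVP raises the barrier, counted from the minimum at the reactant end of the path, by 1.6 kcal/mol, both in electronic energy in the gas phase. Then the second: set against B3LYP-D3(BJ)/def2-SVP, ωB97M-V/def2-TZVP//B3LYP-D3(BJ)/def2-SVP moves the barrier, counted from the minimum at the reactant end of the path, by 0.4 kcal/mol, which counts as about the same, both in electronic energy in the gas phase.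

And the barriers, in the same order of levels? For this ring closure, keeping the structures of the saddle point and of the minima on both sides as B3LYP-D3(BJ)/def2-SVP gave them, the barrier in electronic energy above the minimum at the reactant end of the path in the gas phase is 40.0 kcal/mol at B3LYP-D3(BJ)/def2-SVP, 41.7 kcal/mol at M06-2X/def2-TZVP and 39.6 kcal/mol at ωB97M-V/def2-TZVP.

One question is left: where does the product end of the path lie against the reactant end? The geometry's own level yields a 14.8 kcal/mol reaction energy in electronic energy between the minima at the two ends of the path at B3LYP-D3(BJ)/def2-SVP in the gas phase. The next level in line returns an 11.8 kcal/mol reaction energy in electronic energy between the minima at the two ends of the path at M06-2X/def2-TZVP//B3LYP-D3(BJ)/def2-SVP in the gas phase. For the last level you get an 8.5 kcal/mol reaction energy in electronic energy between the minima at the two ends of the path at ωB97M-V/def2-TZVP//B3LYP-D3(BJ)/def2-SVP in the gas phase.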